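Let us start with the bonds, and here is the whole step on the board: `CC(C)C[C:8]([C-:3](C(F)(F)F)[N+:1](C)=[CH2:6])=[O:9]>>CC(C)C[C:8]1=[C:3](C(F)(F)F)[N:1](C)[CH2:6][O:9]1`. One bond has to form, C6-O9, which joins the methylene carbon to the carbonyl oxygen. Nothing on the drawing has to break outright. N1-C6 drops to a single bond, C8-O9 drops to a single bond, and C3-C8 rises to a double bond. The step drawn here, read from left to right, is a ring closure of an acyl azomethine ylide to a 4-oxazoline.

Look at the left-hand structure, `[CH2:6]=[N+:1](C)[C-:3]([C:8](=[O:9])CC(C)C)C(F)(F)F`. N1 carries the formal plus charge and C3 the formal minus charge. The trifluoromethyl group stands on C3, the methyl group on N1, and the branched alkyl chain on C8. On the right, in `CC(C)C[C:8]1=[C:3](C(F)(F)F)[N:1](C)[CH2:6][O:9]1`, both formal charges are gone, and C8, C3, N1, C6 and O9 make up a ring.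

What do we want to know? How high is the saddle point between these two structures? From which point on the energy surface do we count that height? And how does the height move when we keep the structures and change the level of theory?

We write our convention in the corner of the board: energies are given in electronic energy at ωB97M-V/def2-TZVP//B3LYP-D3(BJ)/def2-SVP in the gas phase and a barrier is counted from the reactant at its lowest located minimum, unless something else is named. With that in place, the calculation finds a 1.7 kcal/mol barrier at ωB97M-V/def2-TZVP//B3LYP-D3(BJ)/def2-SVP in the gas phase, in electronic energy, above the reactant at its lowest located minimum.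

Now the starting point. The reactant end of the path is a minimum too, and it serves as a zero of its own. Measured from there, the step has a 1.3 kcal/mol barrier at ωB97M-V/def2-TZVP//B3LYP-D3(BJ)/def2-SVP in the gas phase, in electronic energy, above the minimum at the reactant end of the path.

Next comes the level of theory. With the saddle point and the minima on both sides kept as optimised at B3LYP-D3(BJ)/def2-SVP, the barrier in electronic energy above the reactant at its lowest located minimum in the gas phase comes to 3.6 kcal/mol at B3LYP-D3(BJ)/def2-SVP, 4.4 kcal/mol at M06-2X/6-311+G(d,p), 1.8 kcal/mol at PBE0-D3(BJ)/def2-TZVP, 2.8 kcal/mol at ωB97X-D/def2-SVP and 1.7 kcal/mol at ωB97M-V/def2-TZVP. We take the level that made the geometries as our reference and go through the shifts one at a time. Set against B3LYP-D3(BJ)/def2-SVP, M06-2X/6-311+G(d,p)//B3LYP-D3(BJ)/def2-SVP moves the barrier, counted from the reactant at its lowest located minimum, by 0.8 kcal/mol: the two values count as about the same; both barriers are in electronic energy in the gas phase. On to the next one on the board. Set against B3LYP-D3(BJ)/def2-SVP, ωB97X-D/def2-SVP//B3LYP-D3(BJ)/def2-SVP moves the barrier, counted from the reactant at its lowest located minimum, by 0.8 kcal/mol: the two values count as about the same; both barriers are in electronic energy in the gas phase. One more remains for us to write up. Set against B3LYP-D3(BJ)/def2-SVP, PBE0-D3(BJ)/def2-TZVP//B3LYP-D3(BJ)/def2-SVP lowers the barrier, counted from the reactant at its lowest located minimum, by 1.8 kcal/mol; both barriers are in electronic energy in the gas phase.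

Where does the step lead? The ring closure has a reaction energy of -11.2 kcal/mol at B3LYP-D3(BJ)/def2-SVP in the gas phase, in electronic energy, between the minima at the two ends of the path. We also write down a reaction energy of -18.3 kcal/mol at ωB97M-V/def2-TZVP//B3LYP-D3(BJ)/def2-SVP in the gas phase, in electronic energy, between the minima at the two ends of the path.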